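What both paths share: the same two starting molecules, `Clc1ccc([C:5]#[N+:4][S-:2])cc1` and `N#CC[CH:6]=[CH2:3]`. In the first, the atoms S2, N4 and C5 stand in a row, with C5 attached to a chlorophenyl ring, a formal plus on N4 and a formal minus on S2. In the second, a double bond joins C6 and C3; C6 carries the cyanomethyl group and C3 is the methylene end. Each product holds a five-membered ring with sulfur bonded to nitrogen. On both paths two bonds form, the ends of the row, S2 and C5, each taking one alkene carbon. Also on both paths, C6-C3 drops to a single bond, and C5-N4, drawn triple in the reactant, is drawn double in the product.

The fork is orientation alone, and the path names say it: they go by what the substituted carbon C6 ends up bonded to. On the substituted carbon at carbon path, C5-C6 forms and S2-C3 forms, which gives `N#CC[C@@H]1CSN=C1c1ccc(Cl)cc1`. The full labelled reaction is `Clc1ccc([C:5]#[N+:4][S-:2])cc1.N#CC[CH:6]=[CH2:3]>>N#CC[C@H:6]1[C:5](c2ccc(Cl)cc2)=[N:4][S:2][CH2:3]1`. On the substituted carbon at sulfur path, C5-C3 forms and S2-C6 forms, which gives `N#CC[C@@H]1CC(c2ccc(Cl)cc2)=NS1`. Its labelled reaction is `Clc1ccc([C:5]#[N+:4][S-:2])cc1.N#CC[CH:6]=[CH2:3]>>N#CC[C@H:6]1[S:2][N:4]=[C:5](c2ccc(Cl)cc2)[CH2:3]1`.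

A definition to hold on to: by bond order is meant the Wiberg bond order in the IAO basis, at B3LYP-D3(BJ)/def2-SVP. Now the open questions. How long are the two new bonds at each transition state, and how far has each come? How high is each barrier? Which path comes out favoured, and by how much? Are the two bonds of a path equally far along? And how do the two products compare?

Start with the substituted carbon at carbon path and look at its two new bonds. The optimised structure has lengths of 2.26 Å for C5-C6 and 2.64 Å for S2-C3 at the transition state of the substituted carbon at carbon path. C5-C6 stands at 29% of its change in bond order, and S2-C3 stands at 32% of its change in bond order.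

Now the same two questions for the substituted carbon at sulfur path, with C5-C3 and S2-C6 as the new bonds. Here the calculation has lengths of 2.23 Å for C5-C3 and 2.75 Å for S2-C6 at the transition state of the substituted carbon at sulfur path. C5-C3 stands at 30% of its change in bond order, and S2-C6 stands at 26% of its change in bond order.

Now energy, which needs its convention stated once: barriers are counted from the separated molecules; unless something else is named they are given in electronic energy, in the gas phase, at ωB97M-V/def2-TZVP//B3LYP-D3(BJ)/def2-SVP. With both transition states in hand, the barriers can be set next to each other. From the substituted carbon at sulfur path to the substituted carbon at carbon path the barrier in electronic energy above the separated molecules at ωB97M-V/def2-TZVP//B3LYP-D3(BJ)/def2-SVP in the gas phase goes up by 1.5 kcal/mol, from 7.6 kcal/mol to 9.1 kcal/mol. Verdict on these two: the substituted carbon at sulfur path is favoured over the substituted carbon at carbon path, of the paths computed.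

What sets the two transition states apart? Where do they stand along their paths? The transition state is early in both paths. On the substituted carbon at carbon path, how do the two new bonds compare in progress? S2-C3 and C5-C6 are about equally far along at the transition state of the substituted carbon at carbon path. And the two products, next to each other? The reaction energy in electronic energy between the separate, relaxed molecules of the two sides at ωB97M-V/def2-TZVP//B3LYP-D3(BJ)/def2-SVP in the gas phase on the substituted carbon at carbon path, -52.7 kcal/mol, is higher than that on the substituted carbon at sulfur path, -53.9 kcal/mol. One more pair of barriers to keep beside the first pair. The barrier in electronic energy above the separated molecules at B3LYP-D3(BJ)/def2-SVP in the gas phase on the substituted carbon at sulfur path, 3.3 kcal/mol, is lower than that on the substituted carbon at carbon path, 4.9 kcal/mol.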